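`Fc1ccc([CH2:2]/[CH:8]=[CH:1]\[CH:3]=[CH:9]/[CH:10]=[CH2:6])cc1>>Fc1ccc(/[CH:2]=[CH:8]/[CH:1]=[CH:3]\[CH:9]=[CH:10]/[CH3:6])cc1`

`FC(F)(F)O[CH2:2]/[CH:8]=[CH:1]\[CH:3]=[CH:9]/[CH:10]=[CH2:6]>>FC(F)(F)O/[CH:2]=[CH:8]/[CH:1]=[CH:3]\[CH:9]=[CH:10]/[CH3:6]`

The two reactions shown share their class: either one, taken from left to right as drawn, is a [1,7]-sigmatropic hydrogen shift.

Both reactions are built on the same seven-carbon chain, whose atoms stand in the sequence C2, C8, C1, C3, C9, C10, C6. On the left-hand side of each stands a triene in which C2 is a saturated carbon bearing H2 and C6 is a methylene end. On the right-hand side stands an isomeric triene, with C2 as a carbon carrying one hydrogen and C6 as a methyl carbon. The right-hand side has H2-C6 as a new bond; H2-C2 is lost. Each of C2-C8, C1-C3 and C9-C10 rises to a double bond. Each of C8-C1, C3-C9 and C10-C6 drops to a single bond. The one group that differs is the substituent on C2: in the 4-fluorophenyl member a 4-fluorophenyl ring, bonded through the ring carbon opposite fluorine, and in the trifluoromethoxy member a trifluoromethoxy group, bonded through its oxygen. In both members and on both sides the group stands on C2, itself an atom whose bonds change. On the left-hand side C2 bears it alongside H2; on the right-hand side C2 bears it at the end of the chain, doubly bonded to C8. C6 stands at the opposite end of the chain, six carbon-carbon bonds from C2.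

Two reaction energies within 1.0 kcal/mol of each other are too close to call; otherwise the more negative one is named as the lower; the four reaction energies are electronic energies, computed for the gas phase; a reaction energy is, for both members, the difference between the reactant and the product, each at its lowest located minimum, left-hand side subtracted from right-hand side; reactants and products keep the structures optimised at B3LYP-D3(BJ)/def2-SVP, at whichever level their energy is computed.

The 4-fluorophenyl member has a reaction energy of -8.7 kcal/mol at B3LYP/def2-SVP, the trifluoromethoxy member one of -5.2 kcal/mol; the difference comes to 3.5 kcal/mol, and the lower value belongs to the 4-fluorophenyl member.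

Taken at B3LYP-D3(BJ)/def2-SVP, the reaction energy is -7.8 kcal/mol in the 4-fluorophenyl member's case and -4.0 kcal/mol in the trifluoromethoxy member's: the 4-fluorophenyl member is lower in reaction energy by 3.8 kcal/mol.

Subtracting the 4-fluorophenyl member's reaction energy from the trifluoromethoxy member's gives the energy of a formal exchange: the trifluoromethoxy member's reaction forwards, the 4-fluorophenyl member's backwards.

The shifts from B3LYP/def2-SVP to B3LYP-D3(BJ)/def2-SVP are +0.9 kcal/mol (the 4-fluorophenyl member) and +1.2 kcal/mol (the trifluoromethoxy member): the difference goes from +3.5 kcal/mol to +3.8 kcal/mol, a change of 0.3 kcal/mol.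

For this class the count runs over 164 pairs, which draw on 66 reactions: the median sizes are 1.1 kcal/mol for the shift of a reaction energy and 0.3 kcal/mol for the change of a difference; in eight pairs out of ten the change stays at 0.7 kcal/mol or less; ranking is possible at B3LYP/def2-SVP for 92 pairs: at B3LYP-D3(BJ)/def2-SVP the ranking comes out the same in 82, opposite in none, too close to call in 10; this pair is part of that count.

For a pair of the class that was not counted, the difference at B3LYP/def2-SVP is kept as the estimate at B3LYP-D3(BJ)/def2-SVP, with 0.7 kcal/mol either way covering eight cases out of ten; the lower member stays the lower in 82 of 92 pairs that can be ranked; for a single reaction energy the median shift is 1.1 kcal/mol, two times the difference's 0.3 kcal/mol or more; the accuracy of either level is not what these counts test.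

Carried over unchanged, this pair's difference would be off by 0.3 kcal/mol, within the 0.7 kcal/mol allowed; at B3LYP/def2-SVP as at B3LYP-D3(BJ)/def2-SVP, the lower reaction energy belongs to the 4-fluorophenyl member.

How often such an estimate holds was counted on some computed cases of the class; for further cases it may hold less often.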